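`C[C:6]1=[CH:8][C:7](=O)[C@:2]1(C)Oc1ccccc1`

Take the ring as drawn and read off what sits on it. You have a four-membered ring of carbons. C2 is the saturated ring carbon: it carries a methyl group and, through an oxygen, a phenyl ring, and its two ring neighbours are C7 and C6. C7 is the carbonyl carbon. C6 bears a methyl group of its own and is double-bonded to C8. C8 carries one hydrogen and is joined to C7. The carbon with the phenoxy group therefore stands right next to the carbonyl carbon. Here is the step: `C[C:6]1=[CH:8][C:7](=O)[C@:2]1(C)Oc1ccccc1>>C/[C:6]([CH:8]=[C:7]=O)=[C:2](\C)Oc1ccccc1`. The step drawn here, read from left to right, is an electrocyclic ring opening of a cyclobutenone to a vinylketene.

Which bonds have to change? Compare the two sides atom by atom. C7-C2 breaks, and it is the one bond that goes. C7-C8 rises to a double bond. C6-C2 rises to a double bond. C8-C6 drops to a single bond. On the right-hand side you see an open chain of carbons running from C2 through C6 and C8 to C7. The carbonyl oxygen stays on C7, and C2 keeps both its groups. The phenyl ring takes no part: none of its bonds stands among those that change.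

What would you expect with no computer at hand? The forecaster reasoned that the phenoxy oxygen on C2 would feed a lone pair into the breaking bond as the group swung outward, but mistook the direction: the drawn product has the phenoxy group cis to C8, so it swings inward. On the forecaster's mistaken premise, that donation should weaken C7-C2 and bring the barrier down. The forecaster weighed the usual cost of opening a cyclobutenone against this lowering and guessed a figure for the barrier. The transition state should come at a moderately stretched C7-C2 distance and near neither end of the path. The forecaster judged it central. The forecaster reasoned that bond breaking and electron reorganisation would proceed in a single concerted motion with no intermediate. It concluded that the path would run in one stage.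

Now walk along the path, and fix two conventions as you set out. Barriers are counted from the minimum at the reactant end of the path; unless something else is named they are given in electronic energy, in the gas phase, at B3LYP-D3(BJ)/def2-SVP. Bond orders are Wiberg bond orders in the IAO basis and charges are IAO charges.

Put your eye on the bond that breaks, and on the energy that goes with it. At 5% of the stretch of the path in which the bonds change the electronic energy at B3LYP-D3(BJ)/def2-SVP in the gas phase is 17.6 kcal/mol above the minimum at the reactant end of the path, with C7-C2 at 1.70 Å (bond order 0.81).

Next, go to the top of the climb. Where on the path does it lie? The transition state comes at 55% of the stretch of the path in which the bonds change. And where does the breaking bond pass the middle of its change? C7-C2 reaches half of its change at 48% of that stretch. On the place of the saddle point, the blind forecast that the transition state would be central holds: judged by how far the bond changes have come, the transition state is central. Look again at the same bond. At 55% of the stretch of the path in which the bonds change the electronic energy at B3LYP-D3(BJ)/def2-SVP in the gas phase is 34.7 kcal/mol above the minimum at the reactant end of the path, with C7-C2 at 2.12 Å (bond order 0.39). The point at 55% of that stretch is not the path's end: its energy stands 39.9 kcal/mol above the minimum at the product end of the path. The calculation gives a reaction energy of -5.2 kcal/mol in electronic energy between the minima at the two ends of the path at B3LYP-D3(BJ)/def2-SVP in the gas phase.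

How high is the climb, then? The climb comes out as a barrier of 34.7 kcal/mol in electronic energy above the minimum at the reactant end of the path at B3LYP-D3(BJ)/def2-SVP in the gas phase. Beside it stands a barrier of 38.6 kcal/mol in electronic energy above the minimum at the reactant end of the path at ωB97M-V/def2-TZVP//B3LYP-D3(BJ)/def2-SVP in the gas phase. The blind forecast of 26.0 kcal/mol for the barrier in electronic energy above the minimum at the reactant end of the path at B3LYP-D3(BJ)/def2-SVP in the gas phase lies 8.7 kcal/mol under the calculated value.

Take the shape of the whole path next: the blind forecast that the path would run in one stage holds: the path has a single stage.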